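Trust nothing yet; read the drawing first. The step as drawn is `CC[C:4](=[C:3]=[O:9])[C:2](C)=[O:8].C[CH:10]=[O:1]>>CC[C:4]1=[C:2](C)[O:8][C@@H:10](C)[O:1][C:3]1=[O:9]`. C3 is the ketene carbon, double-bonded to O9 and to C4. C4 carries an ethyl group and is joined to C2, a ketone carbon that holds a methyl group and O8. In the other partner, C10 carries a methyl group and a hydrogen and is double-bonded to O1. Two bonds form, O8-C10 and C3-O1, and C10 becomes a stereocentre. C2-C4 rises to a double bond, while O8-C2, C4-C3 and C10-O1 each drop to a single bond. The molecule on the right holds a six-membered ring.

As drawn, from left to right, this step is a [4+2] cycloaddition of an alpha-oxoketene with a carbonyl compound to a 1,3-dioxin-4-one.

The forecaster reasoned that C3 would be the natural point of attack for a lone pair of O1. It expected that donation to come first, with negative charge moving onto O8 and positive charge onto C10. The forecaster concluded that O8-C10 would then close on the downhill side, with one transition state but a path in two stages. The forecaster reasoned that the ketene carbon would be poorly shielded and the aldehyde small, so the barrier from the complex should stay low. The transition state should be early, since O8-C10 would still be long at the saddle point.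

Each of these claims now goes to the test. The level is B3LYP-D3(BJ)/def2-SVP in the gas phase and the energies are given in electronic energy, unless something else is named; a barrier is counted from the complex of the two partners. The charges are IAO charges and the bond orders are of Wiberg's kind, in the IAO basis.

Where does the transition state lie? The transition state lies at 31% of the stretch of the path in which the bonds change. How far apart do O8 and C10 stand at that spot, and C3 and O1? 31% into the stretch of the path in which the bonds change, the electronic energy at B3LYP-D3(BJ)/def2-SVP in the gas phase stands at 7.1 kcal/mol above the complex of the two partners; O8-C10 is 2.26 Å long (bond order 0.13), C3-O1 is 2.09 Å long (0.21). The blind forecast that the transition state would be early holds: judged by how far the bond changes have come at the transition state, 16% on average (under 40% early, over 60% late), the transition state is early; the per cent of the stretch says where it lies on the way, which is another measure.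

How high is the climb? The calculation gives a barrier in electronic energy above the complex of the two partners at ωB97M-V/def2-TZVP//B3LYP-D3(BJ)/def2-SVP in the gas phase that comes to 10.3 kcal/mol. Beside it stands a barrier in electronic energy above the complex of the two partners at B3LYP-D3(BJ)/def2-SVP in the gas phase that comes to 7.1 kcal/mol. The blind forecast of 12.0 kcal/mol for the barrier in electronic energy above the complex of the two partners at B3LYP-D3(BJ)/def2-SVP in the gas phase was 4.9 kcal/mol too high.

And the sequence of C3-O1 and O8-C10? The blind forecast that C3-O1 would change before O8-C10 along the path has the numbers leaning in its favour: they put C3-O1 ahead at the transition state, though not by enough on every measure for a firm call. What of the shape of the path? The forecast that the path would run in two stages does not hold: along the path the bonds change in one stage.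

How long are O8-C10 and C3-O1 towards the close of the stretch? 97% into the stretch of the path in which the bonds change, the electronic energy at B3LYP-D3(BJ)/def2-SVP in the gas phase stands at 23.6 kcal/mol below the complex of the two partners; O8-C10 is 1.45 Å long (bond order 0.88), C3-O1 is 1.40 Å long (0.93). Even so, at 97% of that stretch the path is not yet at its end: the energy there lies 5.6 kcal/mol above the minimum at the product end of the path. The step comes out with a reaction energy in electronic energy between the minima at the two ends of the path at B3LYP-D3(BJ)/def2-SVP in the gas phase that comes to -29.2 kcal/mol.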